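`C[CH2:3][C:1]1([N+:2](=[O:7])[O-:9])CCCCC1`

I look at the groups first. C1 is a ring carbon, and it carries the nitro group through C1-N2. Next to it sits C3, the methylene of an ethyl chain, and C3 holds H3. The nitro group ends in O7 and O9. Here is the step as drawn: `C[CH2:3][C:1]1([N+:2](=[O:7])[O-:9])CCCCC1>>C[CH:3]=[C:1]1CCCCC1.[N:2](=[O:7])[OH:9]`.

As drawn, from left to right, this step is a five-centre loss of nitrous acid from a nitroalkane.

I read the changes off the two sides. H3 moves from C3 to O9. H3-C3 breaks and H3-O9 forms. C1-N2 breaks in the same step. C3-C1 rises to a double bond. The ring stays intact and the nitrogen leaves with both oxygens.

Now my questions. How high is the saddle point between these two ends? Which number do I call the barrier? How far does that number move with the kind of energy, with the level and with the medium? Where does the step lead?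

I fix my reference now. The level is ωB97M-V/def2-TZVP//B3LYP-D3(BJ)/def2-SVP in the gas phase, the energies are given in electronic energy and a barrier is counted from the reactant at its lowest located minimum, unless something else is named. The calculation gives a barrier that comes to 45.3 kcal/mol above the reactant at its lowest located minimum, in electronic energy at ωB97M-V/def2-TZVP//B3LYP-D3(BJ)/def2-SVP in the gas phase.

Next I go through the kinds of energy, one term at a time. Zero-point energy comes in, and I write down a barrier that comes to 40.0 kcal/mol above the reactant at its lowest located minimum, in electronic energy with zero-point energy at ωB97M-V/def2-TZVP//B3LYP-D3(BJ)/def2-SVP in the gas phase. For the enthalpy I note a barrier that comes to 40.4 kcal/mol above the reactant at its lowest located minimum, in enthalpy at ωB97M-V/def2-TZVP//B3LYP-D3(BJ)/def2-SVP in the gas phase.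

The next quantity is the one that ties a step to its rate at a given temperature: the height of the pass with the thermal motion at both ends counted in. Here I have a barrier that comes to 39.7 kcal/mol above the reactant at its lowest located minimum, in free energy (harmonic, 1 atm) at ωB97M-V/def2-TZVP//B3LYP-D3(BJ)/def2-SVP in the gas phase. I switch the standard state and note a barrier that comes to 39.7 kcal/mol above the reactant at its lowest located minimum, in free energy (harmonic, 1 M) at ωB97M-V/def2-TZVP//B3LYP-D3(BJ)/def2-SVP in the gas phase. The low modes get their own treatment, and that yields a barrier that comes to 39.5 kcal/mol above the reactant at its lowest located minimum, in free energy (low modes after Grimme, 1 atm) at ωB97M-V/def2-TZVP//B3LYP-D3(BJ)/def2-SVP in the gas phase. I switch the standard state once again and write a barrier that comes to 39.5 kcal/mol above the reactant at its lowest located minimum, in free energy (low modes after Grimme, 1 M) at ωB97M-V/def2-TZVP//B3LYP-D3(BJ)/def2-SVP in the gas phase.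

Now I keep the geometries and change the level. On the geometries optimised at B3LYP-D3(BJ)/def2-SVP, the saddle point's and those of the minima on both sides, the barrier in electronic energy above the reactant at its lowest located minimum in the gas phase comes to 41.7 kcal/mol at B3LYP-D3(BJ)/def2-SVP, 43.2 kcal/mol at B3LYP-D3(BJ)/6-31G(d), 39.7 kcal/mol at B3LYP-D3(BJ)/def2-TZVP and 45.3 kcal/mol at ωB97M-V/def2-TZVP. Set against the level of the geometry, in electronic energy in the gas phase, the change from B3LYP-D3(BJ)/def2-SVP to B3LYP-D3(BJ)/6-31G(d)//B3LYP-D3(BJ)/def2-SVP raises the barrier, counted from the reactant at its lowest located minimum, by 1.5 kcal/mol. Staying with that functional, in electronic energy in the gas phase, the change from B3LYP-D3(BJ)/def2-SVP to B3LYP-D3(BJ)/def2-TZVP//B3LYP-D3(BJ)/def2-SVP lowers the barrier, counted from the reactant at its lowest located minimum, by 2.0 kcal/mol.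

Last comes the medium. For the first solvent, the barrier, counted from the reactant at its lowest located minimum, falls by 1.1 kcal/mol on the way from the gas phase into a conductor-like polarizable continuum model of acetonitrile, at B3LYP-D3(BJ)/def2-SVP, in electronic energy. With its other model, the barrier, counted from the reactant at its lowest located minimum, moves by 0.9 kcal/mol on the way from the gas phase into the SMD (solvation model based on density) continuum model of acetonitrile, at B3LYP-D3(BJ)/def2-SVP, in electronic energy: the two values count as about the same. Then I take the second solvent: the barrier, counted from the reactant at its lowest located minimum, moves by 0.5 kcal/mol on the way from the gas phase into a conductor-like polarizable continuum model of toluene, at B3LYP-D3(BJ)/def2-SVP, in electronic energy: the two values count as about the same. Its other model completes the set, and the barrier, counted from the reactant at its lowest located minimum, moves by 0.5 kcal/mol on the way from the gas phase into the SMD (solvation model based on density) continuum model of toluene, at B3LYP-D3(BJ)/def2-SVP, in electronic energy: the two values count as about the same.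

Where does the step lead? The step has an 18.7 kcal/mol reaction energy between the minima at the two ends of the path, in electronic energy at B3LYP-D3(BJ)/def2-SVP in the gas phase. The step ends with a 16.4 kcal/mol reaction energy between the minima at the two ends of the path, in electronic energy at ωB97M-V/def2-TZVP//B3LYP-D3(BJ)/def2-SVP in the gas phase.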